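`C/[N+:3]([CH2-:6])=[CH:5]/C.C[C:2]#[C:7]C(F)(F)F`

Let us draw the ring on the board: five atoms, C5, N3, C6, C2 and C7, with the bonds changing around it. The reaction as drawn is `C/[N+:3]([CH2-:6])=[CH:5]/C.C[C:2]#[C:7]C(F)(F)F>>C[N:3]1[CH2:6][C:2](C)=[C:7](C(F)(F)F)[C@@H:5]1C`. As drawn, from left to right, this step is a 1,3-dipolar cycloaddition of an azomethine ylide to an alkyne. In the azomethine ylide N3 carries a methyl group and the formal positive charge, and it is joined to two carbons. C6 is a methylene end with the formal negative charge. C5 bears a methyl group and a hydrogen, and it is doubly bonded to N3. In the alkyne C2 and C7 are joined by a triple bond. C2 bears a methyl group, and C7 bears the trifluoromethyl group. Pairing the ends, C5 meets C7 and C6 meets C2. Two bonds form, C5-C7 and C6-C2. C5-N3 drops to a single bond, and C7-C2 drops to a double bond. On the right we read a five-membered ring in which N3 keeps its methyl group, C5 is a stereocentre carrying its methyl group, and C2 and C7 keep their substituents across the ring's double bond.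

Questions stay open on the board, and we take each as the path reaches it. To walk the path we need our conventions. What follows is electronic energy at B3LYP-D3(BJ)/def2-SVP in the gas phase, with each barrier counted from the complex of the two partners, wherever nothing else is named. For the bonds, the charges are IAO charges and the bond orders are of Wiberg's kind, in the IAO basis.

Where on the path does the transition state lie? The transition state lies at 24% of the stretch of the path in which the bonds change. Our eyes go to C5 with C7 and to C6 with C2: at 24% of the stretch of the path in which the bonds change, the electronic energy at B3LYP-D3(BJ)/def2-SVP in the gas phase is 2.2 kcal/mol above the complex of the two partners, with C5-C7 at 2.54 Å (bond order 0.16), C6-C2 at 2.58 Å (0.19). In the calculation, the climb to this transition state comes to a barrier of 2.2 kcal/mol above the complex of the two partners, in electronic energy at B3LYP-D3(BJ)/def2-SVP in the gas phase. Beside it stands a barrier of 3.1 kcal/mol above the complex of the two partners, in electronic energy at ωB97M-V/def2-TZVP//B3LYP-D3(BJ)/def2-SVP in the gas phase.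

Which of the two new bonds has come further at the transition state? At the transition state, C6-C2 and C5-C7 are about equally far along. And do C5-C7 and C6-C2 change together, or one after the other? Along the path C6-C2 and C5-C7 change together. The path has a single stage.

Then we return to C5 with C7 and C6 with C2: at 50% of the stretch of the path in which the bonds change, the electronic energy at B3LYP-D3(BJ)/def2-SVP in the gas phase is 4.2 kcal/mol below the complex of the two partners, with C5-C7 at 2.22 Å (bond order 0.44), C6-C2 at 2.20 Å (0.50). The path goes on beyond the point at 50% of that stretch: the energy there is still 74.9 kcal/mol above the minimum at the product end of the path. The calculation gives a reaction energy of -79.1 kcal/mol between the minima at the two ends of the path, in electronic energy at B3LYP-D3(BJ)/def2-SVP in the gas phase.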